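`Br[c:8]1o[cH:4][cH:2][cH:7]1.O=C(C(F)(F)F)[CH:6]=[CH2:9]`

Let us start with the ring of atoms in which the bonds change: C8, C7, C2 and C4 come from the furan, C6 and C9 from the enone, and at the saddle point these six atoms close into one ring, in the endo, s-cis arrangement. Here are the two molecules: the bromofuran `Br[c:8]1o[cH:4][cH:2][cH:7]1` and the trifluoromethyl vinyl ketone `O=C(C(F)(F)F)[CH:6]=[CH2:9]`. C8 carries the bromine. C6 carries the ketone group, and C9 is the methylene end.

What has to happen on the way to `O=C(C(F)(F)F)[C@H:6]1[C@:8]2(Br)O[C@@H:4]([CH:2]=[CH:7]2)[CH2:9]1`? Two bonds form: C8-C6 is a new bond, and C4-C9 is a new bond. Inside the furan, C7-C2 rises to a double bond, while C8-C7 drops to a single bond and C2-C4 drops to a single bond. In the enone, C6-C9 drops to a single bond. The ring oxygen stays where it is and becomes the bridge between C8 and C4.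

The saddle point and the minima on both sides were optimised at B3LYP-D3(BJ)/def2-SVP; every other level is a single point on those geometries. So we ask: how high is this barrier, and how does the number differ from one level to another?

We need a convention: unless something else is named, an energy here is an electronic energy at B3LYP-D3(BJ)/def2-SVP in the gas phase, and a barrier is counted from the separated molecules. Then, on the geometries optimised at B3LYP-D3(BJ)/def2-SVP, the saddle point's and those of the minima on both sides, the barrier in electronic energy above the separated molecules in the gas phase comes to 5.8 kcal/mol at B3LYP-D3(BJ)/def2-SVP, 15.0 kcal/mol at B3LYP/6-31G(d), 5.2 kcal/mol at B3LYP-D3(BJ)/6-31G(d), 11.6 kcal/mol at M06-2X/def2-TZVP, 12.1 kcal/mol at ωB97M-V/def2-TZVP and 13.1 kcal/mol at ωB97X-D/def2-TZVP.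

Now the reaction energies, in the same order of levels. At the geometry's own level we find a -11.7 kcal/mol reaction energy in electronic energy between the separate, relaxed molecules of the two sides at B3LYP-D3(BJ)/def2-SVP in the gas phase. Next we write a -4.1 kcal/mol reaction energy in electronic energy between the separate, relaxed molecules of the two sides at B3LYP/6-31G(d)//B3LYP-D3(BJ)/def2-SVP in the gas phase. With the dispersion term back in the name there is a -14.1 kcal/mol reaction energy in electronic energy between the separate, relaxed molecules of the two sides at B3LYP-D3(BJ)/6-31G(d)//B3LYP-D3(BJ)/def2-SVP in the gas phase. Then comes a -11.7 kcal/mol reaction energy in electronic energy between the separate, relaxed molecules of the two sides at M06-2X/def2-TZVP//B3LYP-D3(BJ)/def2-SVP in the gas phase. Below it on the board stands a -15.5 kcal/mol reaction energy in electronic energy between the separate, relaxed molecules of the two sides at ωB97M-V/def2-TZVP//B3LYP-D3(BJ)/def2-SVP in the gas phase. The list closes with a -11.6 kcal/mol reaction energy in electronic energy between the separate, relaxed molecules of the two sides at ωB97X-D/def2-TZVP//B3LYP-D3(BJ)/def2-SVP in the gas phase.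

Finally the shifts of the barrier against the geometry's own level. Going from B3LYP-D3(BJ)/def2-SVP to B3LYP/6-31G(d)//B3LYP-D3(BJ)/def2-SVP, in electronic energy in the gas phase, raises the barrier, counted from the separated molecules, by 9.2 kcal/mol. Going from B3LYP-D3(BJ)/def2-SVP to B3LYP-D3(BJ)/6-31G(d)//B3LYP-D3(BJ)/def2-SVP, in electronic energy in the gas phase, moves the barrier, counted from the separated molecules, by 0.6 kcal/mol, which counts as about the same. Going from B3LYP-D3(BJ)/def2-SVP to M06-2X/def2-TZVP//B3LYP-D3(BJ)/def2-SVP, in electronic energy in the gas phase, raises the barrier, counted from the separated molecules, by 5.7 kcal/mol. Going from B3LYP-D3(BJ)/def2-SVP to ωB97M-V/def2-TZVP//B3LYP-D3(BJ)/def2-SVP, in electronic energy in the gas phase, raises the barrier, counted from the separated molecules, by 6.3 kcal/mol. Going from B3LYP-D3(BJ)/def2-SVP to ωB97X-D/def2-TZVP//B3LYP-D3(BJ)/def2-SVP, in electronic energy in the gas phase, raises the barrier, counted from the separated molecules, by 7.2 kcal/mol.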